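Look at the two molecules with me before any energy comes in. The first is `Br[c:5]1[cH:8][cH:3]o[cH:9]1`, a five-membered ring that holds one oxygen. Which groups sit on its reacting atoms? C5 bears the bromine. C9 and C3 are the two carbons next to the ring oxygen, each with one hydrogen, and C8 lies between C3 and C5. The second molecule is `O=C/[CH:2]=[CH:4]/C(F)(F)F`. Its double bond C4-C2 has an aldehyde group on C2 and a trifluoromethyl group on C4, on opposite sides of the double bond as drawn.

Now read the product, `O=C[C@@H:2]1[C@H:9]2O[C@H:3]([CH:8]=[C:5]2Br)[C@H:4]1C(F)(F)F`. What has to happen? C3-C4 forms and C9-C2 forms: two new bonds, each joining an oxygen-flanked carbon of the ring to one end of the alkene. The bond C4-C2 drops to a single bond. Inside the old ring, C3-C8 drops to a single bond and C5-C9 drops to a single bond, while C8-C5 rises to a double bond. The bromine therefore ends up on a double-bond carbon, next to the bridgehead C9, and the aldehyde-bearing carbon C2 is joined to that same C9. The oxygen now bridges C3 and C9.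

What does the saddle point look like? In the calculation the reacting atoms form a ring of six atoms there, and its shape is endo, with the aldehyde's carbonyl group s-cis to the reacting double bond beside it. The geometry of this saddle point, and those of the minima on both sides, were optimised at B3LYP-D3(BJ)/def2-SVP in the gas phase; the other levels are single points on these geometries.

Here are the questions you need to carry with you. How high is the barrier at the geometry's own level? What does each of the other levels give for it, and how large is each shift?

One convention before the energies: barriers are counted from the separated molecules; unless something else is named they are given in electronic energy, in the gas phase, at B3LYP-D3(BJ)/def2-SVP. At the geometry's own level the optimised structures yield a barrier in electronic energy above the separated molecules at B3LYP-D3(BJ)/def2-SVP in the gas phase that comes to 9.9 kcal/mol, and with it comes a -14.4 kcal/mol reaction energy in electronic energy between the separate, relaxed molecules of the two sides at B3LYP-D3(BJ)/def2-SVP in the gas phase.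

Take next the level whose name is nearest. There you find a barrier in electronic energy above the separated molecules at B3LYP/6-31G(d)//B3LYP-D3(BJ)/def2-SVP in the gas phase that comes to 19.9 kcal/mol. As for the shift, going from B3LYP-D3(BJ)/def2-SVP to B3LYP/6-31G(d)//B3LYP-D3(BJ)/def2-SVP, in electronic energy in the gas phase, raises the barrier, counted from the separated molecules, by 10.0 kcal/mol. The reaction itself comes out with a -5.8 kcal/mol reaction energy in electronic energy between the separate, relaxed molecules of the two sides at B3LYP/6-31G(d)//B3LYP-D3(BJ)/def2-SVP in the gas phase.

Now turn to the third level. The single points lead to a barrier in electronic energy above the separated molecules at M06-2X/def2-TZVP//B3LYP-D3(BJ)/def2-SVP in the gas phase that comes to 14.9 kcal/mol. Which way is the shift? Going from B3LYP-D3(BJ)/def2-SVP to M06-2X/def2-TZVP//B3LYP-D3(BJ)/def2-SVP, in electronic energy in the gas phase, raises the barrier, counted from the separated molecules, by 5.0 kcal/mol. Beside it stands a -14.6 kcal/mol reaction energy in electronic energy between the separate, relaxed molecules of the two sides at M06-2X/def2-TZVP//B3LYP-D3(BJ)/def2-SVP in the gas phase.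

One level remains. Its result is a barrier in electronic energy above the separated molecules at ωB97M-V/def2-TZVP//B3LYP-D3(BJ)/def2-SVP in the gas phase that comes to 15.0 kcal/mol, along with a -18.1 kcal/mol reaction energy in electronic energy between the separate, relaxed molecules of the two sides at ωB97M-V/def2-TZVP//B3LYP-D3(BJ)/def2-SVP in the gas phase. And the shift? Going from B3LYP-D3(BJ)/def2-SVP to ωB97M-V/def2-TZVP//B3LYP-D3(BJ)/def2-SVP, in electronic energy in the gas phase, raises the barrier, counted from the separated molecules, by 5.1 kcal/mol.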